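Each reacting carbon in `C/[CH:9]=[N+:5](/C)[O-:7].C/[CH:4]=[N:8]/C>>C[C@@H:9]1[N:5](C)[O:7][C@@H:4](C)[N:8]1C` carries a methyl group and a hydrogen, each reacting nitrogen carries a methyl group, and O7 is bonded to N5 alone. The step drawn here, read from left to right, is a 1,3-dipolar cycloaddition of a nitrone to an imine. On the left stand two molecules. The nitrone `C/[CH:9]=[N+:5](/C)[O-:7]` has a double bond between C9 and N5, a formal positive charge on N5 and a formal negative charge on O7. The imine `C/[CH:4]=[N:8]/C` has its double bond between C4 and N8. On the right stands one molecule, `C[C@@H:9]1[N:5](C)[O:7][C@@H:4](C)[N:8]1C`, a saturated ring of five atoms that carries no formal charge. C9-N8 and O7-C4 are the new bonds; C9-N5 drops to a single bond, and N8-C4 drops to a single bond. In the product, C9 stands between N5 and N8, C4 stands between O7 and N8, and both carbons are drawn as stereocentres. A reaction energy is the difference between the separate, relaxed molecules of the two sides; only the level of the energy changes: the geometries are those of B3LYP-D3(BJ)/def2-SVP; the energies are electronic, in the gas phase. From B3LYP-D3(BJ)/def2-SVP to B3LYP-D3(BJ)/def2-TZVP this step's reaction energy goes from -20.2 kcal/mol to -11.9 kcal/mol; that is a shift of +8.3 kcal/mol. Among the 73 steps counted for this class, the shift has a median of +7.7 kcal/mol, eight of ten from +6.9 kcal/mol to +9.6 kcal/mol; this step is among those counted and lies inside that span. On a further step of the class, add 7.7 kcal/mol to the value at B3LYP-D3(BJ)/def2-SVP, and the result estimates its reaction energy at B3LYP-D3(BJ)/def2-TZVP, allowing 1.9 kcal/mol (how far the span above reaches from its median); the margin tells how well the one level can stand in for the other in this class, not how accurate either is. Worked on this step, -20.2 kcal/mol plus 7.7 kcal/mol makes -12.5 kcal/mol, where B3LYP-D3(BJ)/def2-TZVP gives -11.9 kcal/mol; the difference, 0.6 kcal/mol, is inside the margin. This step's reaction energy is better taken from ωB97M-V/def2-TZVP, which on the same geometries gives -23.0 kcal/mol.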